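The bonds to be made and broken stand in `C[Si](C)(C)O/[CH:4]=[CH:8]/[CH2:5][B:9](C)C>>C[Si](C)(C)O[C@H:4]([B:9](C)C)[CH:8]=[CH2:5]`. B9-C4 forms, B9-C5 breaks, C5-C8 rises to a double bond, and C8-C4 drops to a single bond.

As drawn, from left to right, this step is a 1,3-borotropic shift of an allylboron compound.

What is the molecule on the left? Its backbone is a chain of three carbon atoms, C4, C8 and C5, with the double bond between C4 and C8 and a single bond between C8 and C5. The oxygen of a trimethylsilyloxy group sits on C4, and B9 sits on C5. B9 carries two methyl groups. C4 and C8 each bear one hydrogen, and C5 bears two. The molecule as drawn has no stereocentre.

What is the molecule on the right? It has the same chain of three carbon atoms, now with the double bond between C8 and C5, and C5 is a methylene end. C4 bears four different groups: one hydrogen, the oxygen of the trimethylsilyloxy group, B9 with its two methyl groups, and C8 of the vinyl group. C4 is therefore a stereocentre, and it is drawn with one configuration.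

What stays as it is? One molecule goes over into one molecule, and the two are isomers. Neither a partner comes in nor an atom leaves. The trimethylsilyloxy group stays on C4, the two methyl groups stay on B9, and every hydrogen stays on its carbon atom.

What do the reacting atoms bear? On both sides B9 has three carbon neighbours: its two methyl groups and one atom of the chain, which is C5 on the left and C4 on the right. C8 stands in the middle of the chain, with one hydrogen, and it is bonded to B9 on neither side. The boron atom thus passes from one end of the chain to the other. The end it leaves, C5, bears two hydrogens and no heteroatom besides B9. The end it reaches, C4, bears the oxygen.

At B3LYP-D3(BJ)/def2-SVP in the gas phase: electronic energies, counted from the minimum at the reactant end of the path; a bond's progress is the share made of its change in Wiberg bond order between the path's two ends. 17.6 kcal/mol is the barrier, +6.3 kcal/mol the reaction energy. At the saddle point B9-C4 measures 1.74 Å (bond order 0.67) and B9-C5 measures 1.96 Å (bond order 0.49).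

At the saddle point the two forming and breaking bonds have come 61% of their way on the mean; its class, 135 steps computed alike, has a median of 54%, with eight of ten from 49% to 59%: this step lies over the upper end of that span. These steps split at their median reaction energy, +4.5 kcal/mol: the less uphill half has its saddle points at a median of 52%, the other half at 54%: 2 points apart, the less uphill half the less far along, but step by step the tie is weak (a correlation of +0.49 between reaction energy and progress; under +0.50): in this class the two halves do not part clearly; this step is of the more uphill half. Beside two other classes computed alike, from the most downhill on, each with its median reaction energy and the median of how far the bonds have come at its saddle points: 54 steps of the kind a 1,3-dipolar cycloaddition of a nitrile imine to a carbonyl group: -42.9 kcal/mol, 26%; 32 steps of the kind a 1,3-dipolar cycloaddition of a nitrone to a thiocarbonyl group: -15.2 kcal/mol, 34%; this step's own class, 135 steps: +4.5 kcal/mol, 54%. A next step of this step's class has 5 points to allow for around the class's median: eight of ten or more of its steps keep within that.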